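`[CH2:8]=[N+:5]=[N-:6].CS(=O)(=O)[C:7](C)=[CH2:4]>>CS(=O)(=O)[C:7]1(C)[CH2:8][N:5]=[N:6][CH2:4]1`

`[CH2:8]=[N+:5]=[N-:6].C[C:7]([N+](=O)[O-])=[CH2:4]>>C[C:7]1([N+](=O)[O-])[CH2:8][N:5]=[N:6][CH2:4]1`

As drawn, from left to right, either reaction is a 1,3-dipolar cycloaddition of a diazo compound to an alkene.

The single change between the two structures is the group on C7: methylsulfonyl in the methylsulfonyl member, nitro in the nitro member. Both reactions use diazomethane, a chain of three atoms: the methylene carbon C8 is bonded to N5, and N5 to the terminal N6, with a formal plus charge on N5 and a formal minus charge on N6. The other molecule is an alkene with a terminal methylene, C4, double-bonded to C7, and C7 also carries a methyl group. In the methylsulfonyl member, sulfur is attached directly to C7 and carries two oxygens and a methyl group. In the nitro member, the nitrogen of the nitro group is attached directly to C7 and carries two oxygens.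

In both reactions two bonds form, C8-C7 and N6-C4, and no bond breaks as drawn. C8-N5 drops to a single bond, and so does C7-C4. The changed group therefore stands on an atom that takes on a new bond. Each product is a ring of five atoms, C7, C8, N5, N6 and C4, with a double bond between N5 and N6.

Each structure is the one optimised in the gas phase, with the solvent model added by a single-point calculation; both members' barriers are counted from the separated molecules; the kind of energy and the level stay the same throughout: electronic energy, at B3LYP-D3(BJ)/def2-SVP; which barrier is the lower is said only for gaps over 1.0 kcal/mol.

In the gas phase one finds a barrier of 5.2 kcal/mol for the methylsulfonyl member and of 9.6 kcal/mol for the nitro member; between the two lies a gap of 4.4 kcal/mol, the methylsulfonyl member being the lower.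

In a conductor-like polarizable continuum model of acetonitrile, the methylsulfonyl member has a barrier of 7.2 kcal/mol and the nitro member one of 9.7 kcal/mol; the gap is 2.5 kcal/mol, and the lower barrier is the methylsulfonyl member's.

With the change of medium the methylsulfonyl member's barrier moves by +2.0 kcal/mol and the nitro member's by +0.1 kcal/mol; the gap between the two, counted as the nitro member's barrier less the methylsulfonyl member's, changes from +4.4 kcal/mol to +2.5 kcal/mol, by 1.9 kcal/mol.

Across 122 counted pairs of 141 reactions in this class, the sizes of the moves have these medians: 0.8 kcal/mol for a barrier, 0.5 kcal/mol for a gap; for eight of ten gaps the move is 1.1 kcal/mol or less; where the gap is called in the gas phase, in 101 pairs, the order holds in the conductor-like model of acetonitrile in 96, turns in none and is too close to call in 5; this pair is among those counted.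

Turning to a further pair of the class, the gap in the conductor-like model of acetonitrile is usually found within 1.1 kcal/mol of the gap in the gas phase; against a gap's 0.5 kcal/mol, a barrier's own median move is 0.8 kcal/mol: more, but not twice as much; these numbers leave aside how near the continuum model comes to the truth.

With 1.9 kcal/mol, the move of this pair's gap lies beyond the allowance of 1.1 kcal/mol; the order of the two holds, with the methylsulfonyl member the lower in the gas phase as in the conductor-like model of acetonitrile.

How often such an estimate holds was counted on some computed cases of the class; for further cases it may hold less often.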